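`CC(C)[C:1]#[N+:4][O-:2].C[C:5]#[C:9]Br>>CC(C)[c:1]1[n:4][o:2][c:5](C)[c:9]1Br`

`CC(C)[C:1]#[N+:4][O-:2].CC[C:9]#[C:5]C>>CC[c:9]1[c:1](C(C)C)[n:4][o:2][c:5]1C`

As drawn, from left to right, either reaction is a 1,3-dipolar cycloaddition of a nitrile oxide to an alkyne.

Same in both the bromo member and the ethyl member: the nitrile oxide, with an isopropyl group on C1 and the chain C1, N4, O2, C1-N4 drawn as a triple bond, a formal plus on N4 and a formal minus on O2. The alkyne is also the same in one respect: C5 and C9 are joined by a triple bond, and C5 carries a methyl group. The bond changes are shared as well. Two bonds form: C1-C9 joins the carbon end of the nitrile oxide to C9, and O2-C5 joins its oxygen end to C5. No atoms joined in the reactants come apart; C1-N4 and C9-C5, triple as drawn, end up as ring bonds. The one group that changes sits on C9: a bromine atom in the bromo member, an ethyl group in the ethyl member. That puts it directly on an atom that gains a bond. Products: in each member an isoxazole, a ring of five atoms running O2, N4, C1, C9, C5, with the isopropyl group on C1, the methyl group on C5 and the bromine atom or the ethyl group on C9.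

One set of geometries, from B3LYP-D3(BJ)/def2-SVP, serves both levels; no lower barrier is named where the two lie within 1.0 kcal/mol; the numbers compared are electronic energies in the gas phase; both members' barriers are counted from the separated molecules.

At B3LYP-D3(BJ)/def2-SVP one finds a barrier of 10.0 kcal/mol for the bromo member and of 12.1 kcal/mol for the ethyl member: the bromo member has the lower barrier, by 2.1 kcal/mol.

The bromo member comes to a barrier of 14.4 kcal/mol at ωB97M-V/def2-TZVP, the ethyl member to one of 16.4 kcal/mol; between the two lies a gap of 2.0 kcal/mol, the bromo member being the lower.

From B3LYP-D3(BJ)/def2-SVP to ωB97M-V/def2-TZVP the bromo member's barrier moves by +4.4 kcal/mol and the ethyl member's by +4.3 kcal/mol; with its sign, as the ethyl member's barrier less the bromo member's, the gap reads +2.1 kcal/mol and then +2.0 kcal/mol: a move of 0.1 kcal/mol.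

Over 244 counted pairs, made of 171 reactions of this class, a gap moves by 0.3 kcal/mol in the median where a barrier moves by 4.2 kcal/mol (sizes alone), and by 0.8 kcal/mol or less in eight pairs of ten; of the 130 pairs whose gap is called at B3LYP-D3(BJ)/def2-SVP, the order at ωB97M-V/def2-TZVP is the same in 113, the reverse in none and too close to call in 17; this pair is one of those counted.

With a further pair of the class in view, the gap at ωB97M-V/def2-TZVP is usually found within 0.8 kcal/mol of the gap at B3LYP-D3(BJ)/def2-SVP; a barrier by itself moves by 4.2 kcal/mol in the median, at least twice as far as a gap (0.3 kcal/mol); these numbers leave aside how near either level comes to the truth.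

This pair's own move of the gap, 0.1 kcal/mol, lies within the 0.8 kcal/mol that covers eight cases of ten; the bromo member has the lower barrier at B3LYP-D3(BJ)/def2-SVP and at ωB97M-V/def2-TZVP alike: the order holds.

How often such an estimate holds was counted on some computed cases of the class; for further cases it may hold less often.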